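`COC(=O)O[C:1]1=[CH:10][CH2:11][CH:4]=[C:7](C)[CH2:3]1`

A methyl carbonate group and a methyl group flank the reacting carbon C3 in `COC(=O)O[C:1]1=[CH:10][CH2:11][CH:4]=[C:7](C)[CH2:3]1>>COC(=O)O[c:1]1[cH:10][cH:11][cH:4][c:7](C)[cH:3]1.[H][H]`: the carbonate on C1 through its oxygen, the methyl group on C7.

As drawn, from left to right, this step is a loss of dihydrogen from a cyclohexa-1,4-diene to an arene.

And the other reacting carbon? C11 stands between C10 and C4, and each of these two bears one hydrogen and no further group.

How do the two carbons relate in the ring? The reactant has a six-membered ring of carbon atoms, with C10-C1 and C7-C4 drawn double. C11 and C3 lie opposite each other in it, linked on one side through C10 and C1 and on the other through C4 and C7.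

Which bonds to hydrogen change? H11-C11 and C3-H3 break, and H11-H3 forms, giving dihydrogen. C11 and C3 each keep one hydrogen.

What becomes of the ring bonds? C11-C10, C11-C4, C1-C3 and C3-C7 gain double-bond character. In the arene all six ring bonds, C10-C1 and C7-C4 included, are drawn alike.

Every structure stays as optimised in the gas phase; a solvent model changes the energy alone; the zero of every barrier is the reactant at its lowest located minimum; every barrier here is an electronic energy at B3LYP-D3(BJ)/def2-SVP. For this step a barrier of 49.2 kcal/mol in the gas phase stands beside one of 49.5 kcal/mol in a conductor-like polarizable continuum model of toluene: a change of +0.3 kcal/mol. Across the 117 steps counted in this class, the median of the shifts is -0.2 kcal/mol, and -0.3 kcal/mol to -0.1 kcal/mol is the span of eight in ten; this step belongs to those counted and lies above that span. For a further step that belongs to this class, take 0.2 kcal/mol off the value in the gas phase, and the result estimates that step's barrier in the conductor-like model of toluene, the margin being 0.1 kcal/mol (so far does the span reach from its median); the margin tells how well the one medium's barrier can stand in for the other's, nothing on the continuum model's accuracy. For the step at hand, 49.2 kcal/mol less 0.2 kcal/mol gives 49.0 kcal/mol, beside 49.5 kcal/mol computed in the conductor-like model of toluene; the gap, 0.5 kcal/mol, lies outside the margin; had nothing been taken off, only 0.3 kcal/mol would lie between the two: this step is served better without the rule.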